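On the left of `C/[N+:6]([O-:1])=[CH:4]/C1CC1.CC[C:7]#[C:9]C>>CC[C:7]1=[C:9](C)[C@@H:4](C2CC2)[N:6](C)[O:1]1`, C4 carries a cyclopropyl group and one hydrogen, N6 carries a methyl group and a formal positive charge, and O1 carries a formal negative charge. The triple bond of the second partner has an ethyl group on C7 and a methyl group on C9.

What must change? Two bonds form, C4-C9 and O1-C7, C4-N6 drops to a single bond, and C7-C9 drops to a double bond. The drawn product has a ring of five atoms. As drawn, from left to right, this step is a 1,3-dipolar cycloaddition of a nitrone to an alkyne.

How hard and how rewarding should this be from the structures alone? The forecaster reasoned that neither partner had a group to narrow the frontier-orbital gap. It reasoned that the triple bond had to bend on the way to the saddle point, and that the alkyl groups on both of its carbons would add to the cost. The forecaster reasoned that two pi bonds were traded for two new single bonds, and that giving up the linear triple bond should release extra energy. The forecaster thought the loss of nitrone stabilisation and the new ring would pay some of that back.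

How high is the saddle point? Unless something else is named, an energy here is an electronic energy at ωB97M-V/def2-TZVP on geometries from B3LYP-D3(BJ)/def2-SVP in the gas phase and a barrier is counted from the separated molecules. The calculation gives a 16.0 kcal/mol barrier at ωB97M-V/def2-TZVP//B3LYP-D3(BJ)/def2-SVP in the gas phase, in electronic energy, above the separated molecules. As for this climb, the blind forecast of 19.0 kcal/mol for the barrier in electronic energy above the separated molecules at ωB97M-V/def2-TZVP//B3LYP-D3(BJ)/def2-SVP in the gas phase was 3.0 kcal/mol too high.

What do the other kinds of energy make of the same saddle point? First comes a 17.1 kcal/mol barrier at ωB97M-V/def2-TZVP//B3LYP-D3(BJ)/def2-SVP in the gas phase, in electronic energy with zero-point energy, above the separated molecules. Next stands a 16.4 kcal/mol barrier at ωB97M-V/def2-TZVP//B3LYP-D3(BJ)/def2-SVP in the gas phase, in enthalpy, above the separated molecules. Then comes a 31.3 kcal/mol barrier at ωB97M-V/def2-TZVP//B3LYP-D3(BJ)/def2-SVP in the gas phase, in free energy (harmonic, 1 atm), above the separated molecules. The treatment of the low modes yields a 31.0 kcal/mol barrier at ωB97M-V/def2-TZVP//B3LYP-D3(BJ)/def2-SVP in the gas phase, in free energy (low modes after Grimme, 1 atm), above the separated molecules.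

A standard state names the reference at which each species is counted in a free energy: a fixed concentration for dissolved species, a fixed pressure for gases. The concentration reference gives a 29.5 kcal/mol barrier at ωB97M-V/def2-TZVP//B3LYP-D3(BJ)/def2-SVP in the gas phase, in free energy (harmonic, 1 M), above the separated molecules. Its counterpart is a 29.1 kcal/mol barrier at ωB97M-V/def2-TZVP//B3LYP-D3(BJ)/def2-SVP in the gas phase, in free energy (low modes after Grimme, 1 M), above the separated molecules.

From where is the climb counted? The minimum at the reactant end of the path is a starting point of its own, with a 22.1 kcal/mol barrier at ωB97M-V/def2-TZVP//B3LYP-D3(BJ)/def2-SVP in the gas phase, in electronic energy, above the complex of the two partners. In free energy it offers a 26.0 kcal/mol barrier at ωB97M-V/def2-TZVP//B3LYP-D3(BJ)/def2-SVP in the gas phase, in free energy (harmonic, 1 atm), above the complex of the two partners. Counted from the complex of the two partners the barrier in electronic energy at B3LYP-D3(BJ)/def2-SVP in the gas phase is 8.4 kcal/mol higher than counted from the separated molecules. The depth of the complex is no sharp number here: in a double-zeta basis close partners borrow each other's basis functions, and that lowers both the complex and the transition state by a few kcal/mol against the separated molecules.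

Where does the step lead? The path closes with a reaction energy of -40.2 kcal/mol at ωB97M-V/def2-TZVP//B3LYP-D3(BJ)/def2-SVP in the gas phase, in electronic energy, between the minima at the two ends of the path. The geometry method gives a reaction energy of -36.2 kcal/mol at B3LYP-D3(BJ)/def2-SVP in the gas phase, in electronic energy, between the minima at the two ends of the path. The full step comes to a reaction energy of -49.2 kcal/mol at ωB97M-V/def2-TZVP//B3LYP-D3(BJ)/def2-SVP in the gas phase, in electronic energy, between the separate, relaxed molecules of the two sides. The blind forecast of -40.0 kcal/mol for the reaction energy in electronic energy between the separate, relaxed molecules of the two sides at ωB97M-V/def2-TZVP//B3LYP-D3(BJ)/def2-SVP in the gas phase was 9.2 kcal/mol too high.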